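`C=C[N:8]=[N+:1]=[N-:3].CC(=O)OC[C:6]#[C:9]C>>C=C[n:8]1[n:1][n:3][c:9](C)[c:6]1COC(C)=O`

`C=C[N:8]=[N+:1]=[N-:3].C[C:9]#[C:6]c1cccnc1>>C=C[n:8]1[n:1][n:3][c:9](C)[c:6]1-c1cccnc1`

Each of the two reactions drawn here, read from left to right, is a 1,3-dipolar cycloaddition of an azide to an alkyne.

Same in the acetoxymethyl member and the 3-pyridyl member: the azide is vinyl azide in both, a chain of three nitrogens, N8, N1 and N3, with the vinyl group on N8 and N3 as the free end. Also the same: the alkyne carbons C6 and C9, joined by a triple bond, and the methyl group on C9. Two bonds form in each reaction, N8-C6 and N3-C9, so the two ends of the azide chain close onto the two alkyne carbons. No bond breaks: N1-N3 and C6-C9 stay joined and end up as ring bonds.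

The one group that differs sits on C6, a reacting atom, the carbon that takes the new bond to N8. In the acetoxymethyl member, C6 carries a methylene carbon, and that carbon carries the oxygen of an acetate ester. In the 3-pyridyl member, C6 is bonded straight to a pyridine ring, with one ring carbon between the point of attachment and the ring nitrogen.

Each product is a triazole, a five-membered ring with three nitrogens and two carbons. Around the ring the atoms run N8, N1, N3, C9, C6, with the vinyl group still on N8, the methyl group on C9, and the varied group on C6, right next to N8.

A barrier means, for both members, the height above the separated molecules; a gap is called only where it is larger than 1.0 kcal/mol; both kinds of energy are asked on one set of geometries, optimised at B3LYP-D3(BJ)/def2-SVP, with the harmonic frequencies from there; all barriers here come from one level, B3LYP-D3(BJ)/def2-SVP, in the gas phase; 298.15 K and 1 atm, ideal gas, are the conditions of the free energies; the free energy, unlike the electronic energy, counts that two separate molecules give up free motion to reach one saddle point.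

In electronic energy, the acetoxymethyl member has a barrier of 14.3 kcal/mol and the 3-pyridyl member one of 15.0 kcal/mol, a gap of 0.7 kcal/mol: too close to call.

For the acetoxymethyl member the barrier in free energy is 27.2 kcal/mol, for the 3-pyridyl member it is 28.7 kcal/mol, a gap of 1.5 kcal/mol with the acetoxymethyl member as the lower.

Between electronic energy and free energy the two barriers move by +12.9 kcal/mol (the acetoxymethyl member) and +13.7 kcal/mol (the 3-pyridyl member); taken as the 3-pyridyl member's barrier less the acetoxymethyl member's, the gap is +0.7 kcal/mol in electronic energy and +1.5 kcal/mol in free energy, a move of 0.8 kcal/mol.

Among 420 counted pairs that 327 reactions of the class form, a barrier's move has a median size of 12.5 kcal/mol, a gap's move one of 0.5 kcal/mol, and eight of ten gaps move by no more than 1.0 kcal/mol; of the 226 pairs whose gap is called in electronic energy, the order is kept in free energy by 165, turned round by 3 and too close to call for 58; this pair is one of those counted.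

Turning to a further pair of the class, the gap in electronic energy carries over to free energy as it is, within 1.0 kcal/mol in eight cases of ten; the barriers themselves move at least twice as far: 12.5 kcal/mol in the median against 0.5 kcal/mol; these numbers leave aside how near the harmonic treatment comes to the truth.

For this pair the gap's move is 0.8 kcal/mol: within the 1.0 kcal/mol of eight in ten; too close to call in electronic energy, the pair's order is called in free energy: the acetoxymethyl member has the lower barrier.

How often such an estimate holds was counted on some computed cases of the class; for further cases it may hold less often.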